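In `N#C[C:6]1=[CH:8][CH2:7][S:5][CH:4]=[CH:2]1>>N#C/[C:6]([CH:8]=[CH2:7])=[CH:2]/[CH:4]=[S:5]` a cyano group sits on C6, a ring carbon with no hydrogen, and C8 separates that carbon from C7, the methylene carbon that bears two hydrogens and is bonded to S5. As drawn, from left to right, this step is a six-electron ring opening of a 2H-thiopyran, in which the bond from sulfur to the saturated ring carbon breaks, to an open-chain thiocarbonyl compound with a cis middle double bond. The ring of the reactant, six atoms as drawn, has S5 between C7 and C4 and carries its two double bonds at C8-C6 and C2-C4, linked through the single bond C6-C2. When S5-C7 breaks, the ring opens; C8-C6 drops to a single bond, C2-C4 drops to a single bond, and C7-C8, C6-C2 and S5-C4 each rise to a double bond. The open chain `[CH2:7]=[CH:8]/[C:6](C#N)=[CH:2]\[CH:4]=[S:5]` has S5 as a terminal thiocarbonyl sulfur bonded to C4 alone, and C7 as a terminal methylene carbon. Geometries from B3LYP-D3(BJ)/def2-SVP; on them electronic energies in the gas phase, barriers from the reactant at its lowest located minimum. Between M06-2X/def2-TZVP and ωB97M-V/def2-TZVP this step's barrier moves by +1.0 kcal/mol: from 32.3 kcal/mol to 33.3 kcal/mol. The moves of 290 steps computed alike in its class have the median +1.2 kcal/mol; between +0.8 kcal/mol and +1.4 kcal/mol fall eight of ten moves: this step lies inside that span. On a next step computed alike the M06-2X/def2-TZVP barrier and the class's median together estimate the barrier that ωB97M-V/def2-TZVP would give, allowance 0.4 kcal/mol: no fewer than eight of ten counted steps lay within the allowance. By themselves this step's two barriers differ by 1.0 kcal/mol; the median puts the sum at 33.5 kcal/mol, a distance of 0.2 kcal/mol: within the allowance. This step belongs to the 290 steps counted.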